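Which alkene carbon ends up bonded to which end of the dipole here, and how high are the four barriers?

Good question, and we can begin with the drawings alone. The dipole is `COC(=O)C[N+:6](=[CH2:7])[O-:2]`. Its carbon end C7 carries only hydrogens, N6 in the middle carries a methylene arm ending in the ester group, and O2 is the oxygen end with the formal negative charge. The alkene is `COC[CH:1]=[CH2:3]`. C1 bears the methoxymethyl group and C3 is a bare methylene end.

Each end of the dipole has to find an alkene carbon, and there are two ways of pairing them. In one pairing C7-C1 forms and O2-C3 forms: the substituted carbon sits at carbon. The endo path of this pairing ends in `COC[C@H:1]1[CH2:3][O:2][N:6](CC(=O)OC)[CH2:7]1` and the exo path in `COC[C@@H:1]1[CH2:3][O:2][N:6](CC(=O)OC)[CH2:7]1`. These drawings are mirror images, and the hand shown is arbitrary: each path gives both enantiomers. In the other pairing C7-C3 forms and O2-C1 forms: the substituted carbon sits at oxygen. Its endo and exo paths both end in `COC[C@H:1]1[CH2:3][CH2:7][N:6](CC(=O)OC)[O:2]1`. On every path C7-N6 drops to a single bond and C1-C3 drops to a single bond, and the reacting atoms of each transition state form a ring of five atoms.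

What would one expect from the structures alone? The forecaster reasoned that the carbon-carbon bond would be the tightest part of the forming ring. The forecaster argued that the methoxymethyl group would be unwelcome on the carbon making that bond. It thought that the small oxygen end would tolerate the group on C1. It reasoned that C7 would prefer the less substituted terminus C3. Both arguments should put the paths with O2 bonding to C1 below those with C7 bonding to C1. The forecaster judged that the flexible arm on N6 would offer no attraction to favour endo, and that exo would be preferred in both pairings. The forecaster expected that the barriers would rise in this sequence: exo at oxygen, endo at oxygen, exo at carbon, endo at carbon.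

Let me fix the terms before any number: unless the sentence names something else, read every energy as electronic energy at ωB97M-V/def2-TZVP on geometries from B3LYP-D3(BJ)/def2-SVP in the gas phase and every barrier as measured from the separated molecules. Now the sequence of the four barriers. The blind forecast that the barriers would rise in the order the exo substituted carbon at oxygen path, the endo substituted carbon at oxygen path, the exo substituted carbon at carbon path and the endo substituted carbon at carbon path does not hold: in rising order of the barrier in electronic energy above the separated molecules at ωB97M-V/def2-TZVP//B3LYP-D3(BJ)/def2-SVP in the gas phase: the endo substituted carbon at oxygen path, 9.2 kcal/mol, and the endo substituted carbon at carbon path, 9.9 kcal/mol, and the exo substituted carbon at oxygen path, 10.1 kcal/mol, about the same; the exo substituted carbon at carbon path, 11.6 kcal/mol.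

Look at the two endo paths side by side: the barrier in electronic energy above the separated molecules at ωB97M-V/def2-TZVP//B3LYP-D3(BJ)/def2-SVP in the gas phase of the endo substituted carbon at carbon path and that of the endo substituted carbon at oxygen path lie 0.7 kcal/mol apart, which counts as about the same. The endo substituted carbon at oxygen path and the endo substituted carbon at carbon path lie too close to name a winner. Within the pairing at oxygen, the barrier in electronic energy above the separated molecules at ωB97M-V/def2-TZVP//B3LYP-D3(BJ)/def2-SVP in the gas phase of the exo substituted carbon at oxygen path and that of the endo substituted carbon at oxygen path lie 0.9 kcal/mol apart, which counts as about the same. Across the pairings, the barrier in electronic energy above the separated molecules at ωB97M-V/def2-TZVP//B3LYP-D3(BJ)/def2-SVP in the gas phase of the exo substituted carbon at carbon path lies 2.4 kcal/mol above that of the endo substituted carbon at oxygen path.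

Now we can go to the saddle points themselves, and for those we need a convention: bond orders are Wiberg bond orders in the IAO basis and charges are IAO charges, at B3LYP-D3(BJ)/def2-SVP. As for position along the path, the transition state is early in all four paths. How long are the forming bonds there? With the substituted carbon at carbon they stand at 2.15 Å for C7-C1 and 2.11 Å for O2-C3 at the transition state of the endo substituted carbon at carbon path, beside 2.18 Å for C7-C1 and 2.13 Å for O2-C3 at the transition state of the exo substituted carbon at carbon path. With the substituted carbon at oxygen they stand at 2.16 Å for C7-C3 and 2.19 Å for O2-C1 at the transition state of the endo substituted carbon at oxygen path, beside 2.17 Å for C7-C3 and 2.17 Å for O2-C1 at the transition state of the exo substituted carbon at oxygen path.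

What about the charges on the alkene carbons? The optimised structures carry -0.20 e on C1 at the transition state of the endo substituted carbon at carbon path and -0.22 e on C3. Then come -0.19 e on C1 at the transition state of the exo substituted carbon at carbon path and -0.23 e on C3. Moving to the other pairing, C1 and C3 carry -0.09 e on C1 at the transition state of the endo substituted carbon at oxygen path and -0.33 e on C3. Then come -0.09 e on C1 at the transition state of the exo substituted carbon at oxygen path and -0.32 e on C3.

That leaves the ring products. In rising order of the reaction energy in electronic energy between the separate, relaxed molecules of the two sides at ωB97M-V/def2-TZVP//B3LYP-D3(BJ)/def2-SVP in the gas phase: the endo substituted carbon at oxygen path, -39.7 kcal/mol, and the exo substituted carbon at oxygen path, -39.7 kcal/mol, about the same; the endo substituted carbon at carbon path, -36.6 kcal/mol, and the exo substituted carbon at carbon path, -36.6 kcal/mol, about the same.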